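Can you walk me along the path from these two molecules to the ring?

Gladly, and we start with the drawing of the step: `CC/[N+:9]([O-:1])=[CH:8]/c1ccccc1.OC[C:3]#[CH:7]>>CC[N:9]1[O:1][C:3](CO)=[CH:7][C@@H:8]1c1ccccc1`. In the left-hand molecule, N9 carries an ethyl group and the formal positive charge. O1 sits on N9 and carries the formal negative charge. C8 is joined to N9 by a double bond and carries a phenyl group and one hydrogen. In the second molecule, C7 is the terminal alkyne carbon with its hydrogen, and C3 carries a hydroxymethyl group.

As drawn, from left to right, this step is a 1,3-dipolar cycloaddition of a nitrone to an alkyne.

On the right stands a ring of five atoms. Read round it from N9: O1, then C3 with the hydroxymethyl group, then C7 with its hydrogen, then C8 with the phenyl group and its hydrogen, and back to N9, which keeps its ethyl group. The formal charges are gone from the drawing, and C8 is drawn with a defined configuration. Two bonds form, C8-C7 and O1-C3. C8-N9 drops to a single bond. C7-C3 is a triple bond on the left and a double bond on the right.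

Now we need the terms for the numbers along the way. The setting, unless another is named: electronic energy, B3LYP-D3(BJ)/def2-SVP, the gas phase, with a barrier measured from the complex of the two partners. The charges are IAO charges and the bond orders are of Wiberg's kind, in the IAO basis.

Take the two pairs of atoms that have to meet, C8 with C7 and O1 with C3, and look at where they stand. 2% of the way along the stretch of the path in which the bonds change, the electronic energy at B3LYP-D3(BJ)/def2-SVP in the gas phase lies 10.2 kcal/mol above the complex of the two partners; C8-C7 measures 2.57 Å (bond order 0.06), O1-C3 measures 2.52 Å (0.06).

Where does the transition state lie? The transition state is reached at 41% of the stretch of the path in which the bonds change.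

How high is that point? The calculation gives a 21.6 kcal/mol barrier in electronic energy above the complex of the two partners at B3LYP-D3(BJ)/def2-SVP in the gas phase. Beside that number stands a 23.5 kcal/mol barrier in electronic energy above the complex of the two partners at ωB97M-V/def2-TZVP//B3LYP-D3(BJ)/def2-SVP in the gas phase.

How far along are the two forming bonds at that point? At the transition state the two forming bonds stand, on average, at 35% of their change in bond order; under 40% counts as early and over 60% as late, so it is early; the per cent of the stretch measures something else, the place on the way. The path runs in one stage.

Now look once more at C8-C7 and O1-C3, beyond the saddle point. 97% of the way along the stretch of the path in which the bonds change, the electronic energy at B3LYP-D3(BJ)/def2-SVP in the gas phase lies 19.6 kcal/mol below the complex of the two partners; C8-C7 measures 1.55 Å (bond order 0.95), O1-C3 measures 1.47 Å (0.94). At 97% of that stretch the path is not yet at its end: the energy there lies 9.7 kcal/mol above the minimum at the product end of the path. The step has a reaction energy that comes to -29.3 kcal/mol in electronic energy between the minima at the two ends of the path at B3LYP-D3(BJ)/def2-SVP in the gas phase.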